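`C[S@@:6](=[O:4])[CH2:2][CH2:8]C=O>>C[S:6][OH:4].O=C[CH:8]=[CH2:2]`

`C[S@@:6](=[O:4])[CH2:2][CH2:8]c1ccoc1>>C[S:6][OH:4].c1cc([CH:8]=[CH2:2])co1`

Read from left to right, both reactions drawn here are of one class: each is a sulfoxide syn elimination.

Both reactions share one reacting frame: a methyl sulfoxide in which the sulfur S6 carries the oxygen O4, a methyl group and the methylene carbon C2, while C2 is bonded to C8, and C8 bears the hydrogen H8 as one of its two hydrogens. In each reaction, the H8-O4 bond forms, the H8-C8 bond and the C2-S6 bond break, S6-O4 drops to a single bond, and C8-C2 rises to a double bond. The two members differ in the one group on C8. In the formyl member, that group is an aldehyde group, joined through its carbonyl carbon. In the 3-furyl member, it is a furan ring, five-membered with one ring oxygen, joined through a ring carbon that is not adjacent to that oxygen. The changed group thus sits directly on a reacting atom, the carbon that gives up H8. One product is common to both members: methanesulfenic acid, with S6 bonded to the methyl group and to O4, and the former H8 on O4. The other product is an alkene with the changed group on C8 and a methylene end at C2: propenal from the formyl member, a vinylfuran from the 3-furyl member.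

All barriers here are electronic energies in the gas phase; either member's barrier starts from the reactant at its lowest located minimum; the geometries come from B3LYP-D3(BJ)/def2-SVP for both levels; two barriers that lie 1.0 kcal/mol or less apart count as too close to call.

The formyl member's barrier stands at 13.7 kcal/mol and the 3-furyl member's at 24.1 kcal/mol at B3LYP-D3(BJ)/def2-SVP; between the two lies a gap of 10.4 kcal/mol, the formyl member being the lower.

At B3LYP-D3(BJ)/def2-TZVP one finds a barrier of 19.6 kcal/mol for the formyl member and of 30.3 kcal/mol for the 3-furyl member; the formyl member's is the lower by 10.7 kcal/mol.

The formyl member's barrier moves by +5.9 kcal/mol from B3LYP-D3(BJ)/def2-SVP to B3LYP-D3(BJ)/def2-TZVP, the 3-furyl member's by +6.2 kcal/mol: the gap (the 3-furyl member's barrier less the formyl member's) goes from +10.4 kcal/mol to +10.7 kcal/mol and so moves by 0.3 kcal/mol.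

Across 74 counted pairs of 69 reactions in this class, a barrier's move has a median size of 6.2 kcal/mol, a gap's move one of 0.7 kcal/mol, and eight of ten gaps move by no more than 1.5 kcal/mol; counted over the 59 pairs whose gap is called at B3LYP-D3(BJ)/def2-SVP: the same order at B3LYP-D3(BJ)/def2-TZVP in 54, the other order in none, too close to call in 5; this pair is among those counted.

With a further pair of the class in view, what the gap is at B3LYP-D3(BJ)/def2-SVP serves as the estimate at B3LYP-D3(BJ)/def2-TZVP, and 1.5 kcal/mol is what eight of ten keep within; against a gap's 0.7 kcal/mol, a barrier's own median move is 6.2 kcal/mol: twice as much or more; how true either level is lies outside these numbers.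

This pair's own move of the gap, 0.3 kcal/mol, lies within the 1.5 kcal/mol of eight in ten; and the order stands: the lower barrier is the formyl member's at B3LYP-D3(BJ)/def2-SVP and at B3LYP-D3(BJ)/def2-TZVP.

How often such an estimate holds was counted on some computed cases of the class; for further cases it may hold less often.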